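In `C1C[C:10]([CH3:3])=[C:2]([N-:1][N+:4]#[C:7]C2CC2)C1>>C1C[C:10](=[CH2:3])/[C:2](=[N:1]\[N:4]=[CH:7]\C2CC2)C1`, a methyl group, C3, stands on the ring carbon C10, and a cyclopropyl group stands on the nitrile carbon C7, which carries no hydrogen on the reactant side. The step drawn here, read from left to right, is a [1,6] shift of hydrogen from a methyl group, cis to the dipole on the far carbon of the vinyl group, to the nitrile carbon of an N-vinyl nitrile imine, giving an azine. This shift is one of two rival steps of this nitrile imine, and this calculation does not show it to beat the other, ring closure to a 4H-pyrazole. The reactant `[CH3:3][C:10]1=[C:2]([N-:1][N+:4]#[C:7]C2CC2)CCC1` is neutral overall and carries two formal charges: a negative charge on N1 and a positive charge on N4. N4 is triply bonded to C7, and N1 is attached to C2, which is doubly bonded to C10. The larger carbocycle of this molecule is a five-membered ring. The product `[CH2:3]=[C:10]1CCC/[C:2]1=[N:1]/[N:4]=[CH:7]/C1CC1` is an azine with no formal charges, and its chain runs from C2 through N1 and N4 to C7. H3 passes from C3 to C7, so H3-C7 is the new bond and H3-C3 is gone. C3 is left as a methylene end on C10. C3-C10 rises to a double bond, C10-C2 drops to a single bond, and C2-N1 rises to a double bond. N4-C7, a triple bond in the reactant, is drawn as a double bond in the product, where C7 bears the former H3.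

The comparison is of electronic energies in the gas phase; by reaction energy is meant the difference between the reactant and the product, each at its lowest located minimum; the two levels differ in how the energy is computed, not in the structures: the geometries are those of B3LYP-D3(BJ)/def2-SVP. This step's reaction energy reads -19.1 kcal/mol at B3LYP-D3(BJ)/def2-SVP and -20.6 kcal/mol at B3LYP-D3(BJ)/def2-TZVP; the shift is -1.5 kcal/mol. Within the class, over 99 counted steps, the median shift is -1.4 kcal/mol and eight of ten fall between -1.9 kcal/mol and -0.7 kcal/mol; this step is among those counted and lies inside that span. Given a further step of the class, the reaction energy at B3LYP-D3(BJ)/def2-TZVP is estimated as the one at B3LYP-D3(BJ)/def2-SVP less 1.4 kcal/mol; 0.7 kcal/mol is the margin, that span's farthest reach from its median; that margin is on the change of level alone. For this step the rule yields -19.1 kcal/mol less 1.4 kcal/mol, that is -20.5 kcal/mol; at B3LYP-D3(BJ)/def2-TZVP the calculation gives -20.6 kcal/mol; the two values lie 0.1 kcal/mol apart, inside the margin; without the median shift the two values lie 1.5 kcal/mol apart.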